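`Cl[c:6]1o[cH:1][cH:2][cH:8]1.C=CC(=O)[CH:4]=[CH2:5]`

Six atoms carry all the change at the saddle point: C6, C8, C2 and C1 of the chlorofuran `Clc1ccco1`, and C4 and C5 of one vinyl arm of the divinyl ketone `C=CC(=O)C=C`. With labels the step is `Cl[c:6]1o[cH:1][cH:2][cH:8]1.C=CC(=O)[CH:4]=[CH2:5]>>C=CC(=O)[C@H:4]1[C@@:6]2(Cl)O[C@H:1]([CH:2]=[CH:8]2)[CH2:5]1`. C6 bears the chlorine and sits next to the ring oxygen; C1 is the carbon on the other side of that oxygen. C4 is the vinyl carbon attached to the carbonyl group, and C5 is the methylene end. Two new bonds form, C6-C4 and C1-C5. C6-C8 drops to a single bond, C2-C1 drops to a single bond, and C4-C5 drops to a single bond. C8-C2 rises to a double bond. The product `C=CC(=O)[C@@H:4]1[CH2:5][C@H:1]2[CH:2]=[CH:8][C@:6]1(Cl)O2` is an oxygen-bridged bicycle, with the chlorine on the bridgehead C6 and the remaining enone side chain on C4. The second vinyl group of the ketone stays as it was. The transition state is the exo one, with the reacting enone arm s-cis.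

The geometries, the saddle point's and those of the minima on both sides, were optimised at B3LYP-D3(BJ)/def2-SVP in the gas phase. All other levels are single points on these structures. How high is the barrier at the geometry's own level? What does each of the other levels make of it? And how much energy does each level assign to the reaction as a whole?

A word on conventions comes before any energy: unless something else is named, an energy here is an electronic energy at B3LYP-D3(BJ)/def2-SVP in the gas phase, and a barrier is counted from the separated molecules. For the barrier, on the geometries optimised at B3LYP-D3(BJ)/def2-SVP, the saddle point's and those of the minima on both sides, the barrier in electronic energy above the separated molecules in the gas phase comes to 12.8 kcal/mol at B3LYP-D3(BJ)/def2-SVP, 22.2 kcal/mol at B3LYP/def2-SVP, 15.1 kcal/mol at M06-2X/6-311+G(d,p), 17.6 kcal/mol at ωB97X-D/6-311+G(d,p) and 19.6 kcal/mol at ωB97X-D/def2-TZVP.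

Now the reaction energies, in the same order of levels. The geometry's own level yields a -13.0 kcal/mol reaction energy in electronic energy between the separate, relaxed molecules of the two sides at B3LYP-D3(BJ)/def2-SVP in the gas phase. Next comes a -3.4 kcal/mol reaction energy in electronic energy between the separate, relaxed molecules of the two sides at B3LYP/def2-SVP//B3LYP-D3(BJ)/def2-SVP in the gas phase. Then there is a -17.1 kcal/mol reaction energy in electronic energy between the separate, relaxed molecules of the two sides at M06-2X/6-311+G(d,p)//B3LYP-D3(BJ)/def2-SVP in the gas phase. The last two single points give a -16.9 kcal/mol reaction energy in electronic energy between the separate, relaxed molecules of the two sides at ωB97X-D/6-311+G(d,p)//B3LYP-D3(BJ)/def2-SVP in the gas phase and a -13.5 kcal/mol reaction energy in electronic energy between the separate, relaxed molecules of the two sides at ωB97X-D/def2-TZVP//B3LYP-D3(BJ)/def2-SVP in the gas phase.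

That leaves the shifts of the barrier, level by level. Set against B3LYP-D3(BJ)/def2-SVP, B3LYP/def2-SVP//B3LYP-D3(BJ)/def2-SVP raises the barrier, counted from the separated molecules, by 9.4 kcal/mol, both in electronic energy in the gas phase. Set against B3LYP-D3(BJ)/def2-SVP, M06-2X/6-311+G(d,p)//B3LYP-D3(BJ)/def2-SVP raises the barrier, counted from the separated molecules, by 2.3 kcal/mol, both in electronic energy in the gas phase. Set against B3LYP-D3(BJ)/def2-SVP, ωB97X-D/6-311+G(d,p)//B3LYP-D3(BJ)/def2-SVP raises the barrier, counted from the separated molecules, by 4.8 kcal/mol, both in electronic energy in the gas phase. Set against B3LYP-D3(BJ)/def2-SVP, ωB97X-D/def2-TZVP//B3LYP-D3(BJ)/def2-SVP raises the barrier, counted from the separated molecules, by 6.8 kcal/mol, both in electronic energy in the gas phase.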